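`C[C@@H:4]1[CH:7]=[C:5](c2ccccn2)[CH2:2][C:9]1=[O:1]`

What do the bonds C4-C9 and C2-C9, the two that have to break, leave behind in `C[C@@H:4]1[CH:7]=[C:5](c2ccccn2)[CH2:2][C:9]1=[O:1]>>C/[CH:4]=[CH:7]/[C:5](c1ccccn1)=[CH2:2].[C-:9]#[O+:1]`?

The step drawn here, read from left to right, is a cheletropic loss of carbon monoxide from a cyclic ketone to a diene.

The reactant is a five-membered ring ketone built from C9, C4, C7, C5 and C2. C9 carries O1 as its carbonyl oxygen and is bonded to C4 and C2. C4 is a stereocentre bearing a methyl group and one hydrogen, and C2 is a methylene carbon. C7 bears one hydrogen and is double-bonded to C5, and C5 bears a pyridine ring through the carbon next to the ring nitrogen. With both bonds to C9 broken, C9 and O1 leave as carbon monoxide, drawn with a triple bond, a formal minus charge on C9 and a formal plus charge on O1. In the open chain, C4-C7 rises to a double bond, C7-C5 drops to a single bond and C5-C2 rises to a double bond. The diene ends in a methylene group at C2, and the methyl group on C4 stands trans to C5 across C4-C7. C4 is no stereocentre in the diene.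

A solvent model enters by single points alone, on the geometries optimised in the gas phase; one level serves throughout, B3LYP-D3(BJ)/def2-SVP, and the energies are electronic; as its zero a barrier has the reactant at its lowest located minimum. This step has a barrier of 54.1 kcal/mol in a conductor-like polarizable continuum model of acetonitrile and one of 55.5 kcal/mol in the SMD (solvation model based on density) continuum model of acetonitrile, a shift of +1.4 kcal/mol with the change of model. Looking at all 453 counted steps of this class, the shift of the barrier has +1.3 kcal/mol as its median and +1.0 kcal/mol to +2.1 kcal/mol as the span of eight in ten; this step is one of the counted; it lies within that span. For a further step that belongs to this class, the estimate of the barrier in the SMD model of acetonitrile is the value in the conductor-like model of acetonitrile plus 1.3 kcal/mol, in most cases within 0.8 kcal/mol, the span's greatest distance from the median; the margin is as wide as the shift scatters in the class and says nothing of a model's accuracy; with 0.8 kcal/mol of margin on 1.3 kcal/mol, eight cases of ten share the sign of the shift, while its size runs from +1.0 kcal/mol to +2.1 kcal/mol. Carried out on this step, the rule gives 54.1 kcal/mol plus 1.3 kcal/mol, that is 55.4 kcal/mol, beside 55.5 kcal/mol computed in the SMD model of acetonitrile, so that 0.1 kcal/mol lies between the two, inside the margin; had nothing been added, 1.4 kcal/mol would lie between the two.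

How often such an estimate holds was counted on some computed cases of the class; for further cases it may hold less often.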